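Ethyl member: `CC/[CH:9]=[N+:3](\C)[CH2-:8].CO/[CH:2]=[CH:5]/C>>CC[C@@H:9]1[N:3](C)[CH2:8][C@H:2](OC)[C@H:5]1C`

Hydrogen member: `C[N+:3](=[CH2:9])[CH2-:8].CO/[CH:2]=[CH:5]/C>>CO[C@H:2]1[CH2:8][N:3](C)[CH2:9][C@@H:5]1C`

Taken from left to right as drawn, each of the two reactions is a 1,3-dipolar cycloaddition of an azomethine ylide to an alkene.

Both reactions have the same alkene on the left-hand side, with a methoxy group on C2, a methyl group on C5, and a double bond C5-C2. Its partner on the left is an azomethine ylide in each case: N3 carries a methyl group and a formal plus charge, C8 is a methylene end with a formal minus charge, and C9 is double-bonded to N3. On the right-hand side each member has one neutral molecule, built around a five-membered ring of N3, C8, C2, C5 and C9. Two new bonds close that ring: C9-C5 forms and C8-C2 forms. C9-N3 drops to a single bond, and C5-C2 drops to a single bond. The one change between the members is on C9. In the ethyl member an ethyl group sits on C9; in the hydrogen member a hydrogen sits in that place, so C9 there is a methylene end on the left and a ring methylene on the right. Either way, the group stands directly on an atom whose bonds change, on both sides: on the right, that atom is the ring carbon between N3 and C5. In the ethyl member's product, C9 is a stereocentre as drawn.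

What is compared throughout is the electronic reaction energy in the gas phase; right-hand side less left-hand side, taken between the separate, relaxed molecules of the two sides: that is either member's reaction energy; at neither level is a structure relaxed again: reactants and products stand as optimised at B3LYP-D3(BJ)/def2-SVP; a difference of 1.0 kcal/mol or less is too close to call; above that, the lower reaction energy is the more negative or less positive one.

At B3LYP-D3(BJ)/def2-SVP the reaction energy of the ethyl member is -67.6 kcal/mol and that of the hydrogen member -65.1 kcal/mol: the ethyl member is lower in reaction energy by 2.5 kcal/mol.

The ethyl member has a reaction energy of -60.3 kcal/mol at B3LYP-D3(BJ)/def2-TZVP, the hydrogen member one of -58.1 kcal/mol; the two differ by 2.2 kcal/mol, with the ethyl member the lower.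

Subtracting the ethyl member's reaction energy from the hydrogen member's gives the energy of a formal exchange: the hydrogen member's reaction forwards, the ethyl member's backwards.

The step from B3LYP-D3(BJ)/def2-SVP to B3LYP-D3(BJ)/def2-TZVP changes the reaction energy of the ethyl member by +7.3 kcal/mol and that of the hydrogen member by +7.0 kcal/mol; the difference reads +2.5 kcal/mol at B3LYP-D3(BJ)/def2-SVP and +2.2 kcal/mol at B3LYP-D3(BJ)/def2-TZVP and so changes by 0.3 kcal/mol.

In this class, where 603 pairs of 487 reactions are counted, by size, reaction energies shift by 6.9 kcal/mol in the median and differences change by 0.5 kcal/mol; eight in ten differences change by no more than 1.1 kcal/mol; 488 pairs can be ranked at B3LYP-D3(BJ)/def2-SVP, and at B3LYP-D3(BJ)/def2-TZVP the ranking is unchanged in 441, reversed in none and lost, as too close, in 47; the pairs counted for the class include this pair.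

In the case of one more pair from this class, take the difference as it stands at B3LYP-D3(BJ)/def2-SVP and use that value at B3LYP-D3(BJ)/def2-TZVP: eight pairs out of ten stay within 1.1 kcal/mol; the lower member stays the lower in 441 of 488 pairs that can be ranked; a difference changes by 0.5 kcal/mol in the median, a reaction energy on its own shifts by 6.9 kcal/mol: at least twice as much; what is measured is the change of level, not the error of either level.

In this pair the difference changes by 0.3 kcal/mol, within the rule's 1.1 kcal/mol; at B3LYP-D3(BJ)/def2-SVP as at B3LYP-D3(BJ)/def2-TZVP, the lower reaction energy belongs to the ethyl member.

How often such an estimate holds was counted on some computed cases of the class; for further cases it may hold less often.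

With the geometries unchanged, a better level, ωB97M-V/def2-TZVP, gives reaction energies of -73.8 kcal/mol for the ethyl member and -70.3 kcal/mol for the hydrogen member.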